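Two bonds have to be made in `C[N-:5][N+:2]#[C:7]c1cccc(F)c1.[CH2:9]=[O:8]>>C[N:5]1[N:2]=[C:7](c2cccc(F)c2)[O:8][CH2:9]1`: C7-O8 and N5-C9. The triple bond C7-N2 as drawn ends as a double bond, and O8-C9 drops to a single bond.

The step drawn here, read from left to right, is a 1,3-dipolar cycloaddition of a nitrile imine to a carbonyl group.

Partner A is `C[N-:5][N+:2]#[C:7]c1cccc(F)c1`, which bears N2, N5 and C7, and partner B is `[CH2:9]=[O:8]`, which bears O8 and C9. On the left, N5 carries a methyl group and a formal negative charge, N2 carries a formal positive charge, and C7 carries a benzene ring with one fluorine on it. C9 is a methylene end with two hydrogens, and O8 is bonded to C9 alone. The product holds a five-membered ring, in which N5 and N2 stay bonded to each other.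

Which partner gives up electrons on the way? How far have the two new bonds come at the saddle point, and which of them has come further? How high is the climb, and where does the step end?

Start with the distances between the atoms that have to join. The optimised structure has 2.23 Å for C7-O8 and 2.10 Å for N5-C9 at the transition state, with a single imaginary frequency of 274i cm-1. The finished ring has C7-O8 at 1.37 Å at the product end of the path and N5-C9 at 1.46 Å.

For the bonding itself, the bond orders are of Wiberg's kind, in the IAO basis and the charges are IAO charges. The bond order of N5-C9 at the transition state, 0.35, is larger than that of C7-O8, 0.19. C7-O8 has made 18% of its change in bond order at the transition state, and N5-C9 has made 32% of its change in bond order. The old bonds show a C7-N2 bond order of 2.15 and an O8-C9 bond order of 1.63. N5-N2, drawn single on both sides, shows an N5-N2 bond order of 1.35. This is an early transition state, and the path has a single stage.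

Now the electrons. Partner A has given up 0.20 e of charge at the transition state, and partner B has taken up 0.20 e of charge at the transition state. On the oxygen of partner B, the path opens with O8 with a charge of -0.38 e at the reactant end of the path and reaches O8 with a charge of -0.47 e at the transition state.

Now the climb. Energies are given in electronic energy at B3LYP-D3(BJ)/def2-SVP in the gas phase and a barrier is counted from the complex of the two partners, unless something else is named. The computed step has a barrier that comes to 5.5 kcal/mol in electronic energy above the complex of the two partners at B3LYP-D3(BJ)/def2-SVP in the gas phase. Where does the step end? In the calculation it closes with a reaction energy that comes to -50.5 kcal/mol in electronic energy between the minima at the two ends of the path at B3LYP-D3(BJ)/def2-SVP in the gas phase. For steps of this kind the more reliable ωB97M-V/def2-TZVP puts the reaction energy about 8 kcal/mol lower than B3LYP-D3(BJ)/def2-SVP does, which would make it about -58 kcal/mol for this step.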